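In `C/[N:9]=[N+:1](\C)[N-:7]C(=O)C(F)(F)F.CC(=O)O[CH:2]=[CH2:6]>>CC(=O)O[C@H:2]1[N:7](C(=O)C(F)(F)F)[N:1](C)[N:9](C)[CH2:6]1`, a methyl group sits on N9, a second methyl group sits on N1 and a trifluoroacetyl group sits on N7, while an acetoxy group is attached to C2 through its ester oxygen and C6 carries two hydrogens.

As drawn, from left to right, this step is a 1,3-dipolar cycloaddition of an azimine to an alkene.

The azimine `C/[N:9]=[N+:1](\C)[N-:7]C(=O)C(F)(F)F` is an open chain of three nitrogens, N9, N1 and N7. N9 is joined to N1 by a double bond, and N1 is joined to N7 by a single bond. N1 carries the formal positive charge and N7 the formal negative charge, and the carbonyl carbon of the trifluoroacetyl group is bonded directly to N7. The alkene `CC(=O)O[CH:2]=[CH2:6]` is vinyl acetate: C2 and C6 share the double bond, C2 holds one hydrogen beside its oxygen, and C6 is the methylene end. The product `CC(=O)O[C@H:2]1[N:7](C(=O)C(F)(F)F)[N:1](C)[N:9](C)[CH2:6]1` is a neutral molecule built on a five-membered ring of three nitrogens and two carbons, in the order C2, N7, N1, N9, C6. Two bonds form: N9-C6 joins the methyl-bearing end of the nitrogen chain to the methylene end of the alkene, and N7-C2 joins the acylated end of the chain to the carbon with the acetoxy group. N9-N1 drops to a single bond, and C6-C2 drops to a single bond. The formal charges on N1 and N7 are gone from the drawing of the product. C2 is a stereocentre, with hydrogen, oxygen, N7 and C6 as its four different substituents, and the product is drawn as one of its two mirror forms.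

The geometries come from B3LYP-D3(BJ)/def2-SVP and stay the same at both levels; reaction energies are differences between the separate, relaxed molecules of the two sides; the comparison is of electronic energies in the gas phase. For this step the calculation gives a reaction energy of -40.8 kcal/mol at B3LYP/def2-SVP and of -50.0 kcal/mol at B3LYP-D3(BJ)/def2-SVP; the shift is -9.2 kcal/mol. In this class, with 232 steps counted, the shift has a median of -9.4 kcal/mol, eight of ten from -10.9 kcal/mol to -7.8 kcal/mol; this step is among those counted and lies inside that span. For a further step in this class, take 9.4 kcal/mol off its reaction energy at B3LYP/def2-SVP to estimate the one at B3LYP-D3(BJ)/def2-SVP, with a margin of 1.6 kcal/mol, that span's farthest reach from its median; such a margin covers the move from one level to the other and says nothing of the error left at the second. This step by the rule: -40.8 kcal/mol less 9.4 kcal/mol comes to -50.2 kcal/mol; at B3LYP-D3(BJ)/def2-SVP the calculation gives -50.0 kcal/mol, 0.2 kcal/mol away, inside the margin.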